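Notes to self on one group-transfer step. What the forecaster could see: the two drawn structures, the list of bonds that change, the method and the medium. What it could not see: any energy, any length, any bond order from the calculation.

The reaction is `[H]/[N:6]=[N:9]/CC(C)[CH:3]([OH:4])[CH3:5]>>CC(C[N:9]([NH2:6])[CH3:5])[CH:3]=[O:4]`. The reactant `[H]/[N:6]=[N:9]/CC(C)[CH:3]([CH3:5])[OH:4]` carries a hydroxyl group on C3, a methyl group C5 on the same carbon, and a nitrogen-nitrogen double bond two carbons further along the chain. The product `CC([CH:3]=[O:4])C[N:9]([CH3:5])[NH2:6]` is one molecule. Reading the two drawings side by side: O4-H4 breaks and N6-H4 forms, which puts the hydroxyl hydrogen on the terminal nitrogen. C5-C3 breaks and C5-N9 forms, which puts the methyl group on the inner nitrogen. C3-O4 rises to a double bond, giving the aldehyde. N9-N6 drops to a single bond. The six reacting atoms H4, O4, C3, C5, N9 and N6 make a ring of six at the saddle point.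

Now the forecast. The forecaster reasoned that the migrating methyl group would govern the cost. It argued that a hydrogen could bridge two centres cheaply in such a ring, while a methyl carbon would have to be partly bonded to C3 and N9 at once in a five-coordinate arrangement. The forecaster judged this to be intrinsically costly, and it expected a barrier above that of comparable hydrogen transfers. It thought that the hydrogen transfer to nitrogen would help to keep the ring changes balanced. It also expected the growing carbonyl group to stabilise positive character at C3. The forecaster assumed an energy release for the step that would pull the barrier down somewhat. For the geometry, the forecaster pictured the methyl carbon roughly equidistant in progress between C3 and N9, with C5-C3 stretched accordingly. It expected the hydrogen to be shared about evenly between O4 and N6. The forecaster concluded that bond making and bond breaking would balance, and that the transition state would be central.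

Next, the geometry from the calculation. The saddle point has lengths of 1.06 Å for N6-H4 and 2.36 Å for C5-N9 and 1.65 Å for O4-H4 and 2.13 Å for C5-C3 at the transition state.

For the bond orders I need the definition: by bond order is meant the Wiberg bond order in the IAO basis, by charge the IAO charge, at B3LYP-D3(BJ)/def2-SVP on the data set's geometries. On the hydrogen side of the ring: O4-H4 has made 86% of its change in bond order at the transition state, and N6-H4 has made 83% of its change in bond order. On how these two compare: O4-H4 and N6-H4 are about equally far along at the transition state. On the methyl side of the ring: C5-C3 has made 57% of its change in bond order at the transition state, and C5-N9 has made 35% of its change in bond order. These two bonds are less evenly advanced than the forecaster pictured, with C5-N9 lagging. Between the two sides of the ring: at the transition state, C5-C3 is less advanced than N6-H4, and at the transition state, C5-N9 is less advanced than C5-C3. Over the set: the four forming and breaking bonds have made 65% of their change in bond order on average at the transition state. The two bonds that only change order show up as C3-O4 with a bond order of 1.50 and N9-N6 with a bond order of 1.47. The charges on the migrating carbon and on the oxygen are worth noting: the calculation gives C5 with a charge of -0.51 e and O4 with a charge of -0.52 e.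

Now the energies, and the convention for them: what follows is electronic energy at B3LYP-D3/TZVP in the gas phase wherever nothing else is named, with each barrier counted from the reactant as the data set optimised it on its own. The energies are the RGD1 data set's own, at B3LYP-D3/TZVP; the set assigned the saddle point to this reaction with a trained classifier and reports no path followed from it at a DFT level; bond orders and charges are ours, at B3LYP-D3(BJ)/def2-SVP on the data set's geometries. For the forward direction the calculation gives a 66.7 kcal/mol barrier in electronic energy at B3LYP-D3/TZVP in the gas phase (above the reactant as the data set optimised it on its own). Between the two sides it gives a reaction energy in electronic energy at B3LYP-D3/TZVP in the gas phase (between the molecules of the two sides, each as the data set optimised it on its own) that comes to -0.4 kcal/mol. For the way back it gives a reverse barrier in electronic energy at B3LYP-D3/TZVP in the gas phase (above the product as the data set optimised it on its own) that comes to 67.2 kcal/mol.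

Verdicts, item by item. On the barrier: the blind forecast of 46.0 kcal/mol for the barrier in electronic energy at B3LYP-D3/TZVP in the gas phase (above the reactant as the data set optimised it on its own) was 20.7 kcal/mol too low. On the new bond to hydrogen: the blind forecast of 1.30 Å for N6-H4 at the transition state was 0.24 Å too long. On the breaking carbon-carbon bond: the forecast of 2.05 Å for C5-C3 was 0.08 Å too short, which counts as a hit. On the position of the saddle point: the blind forecast that the transition state would be central does not hold: this is a late transition state.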